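Start with what you can read off the structures as drawn. The first partner, `Cl[C:4]#[N+:1][N-:5]c1ccccc1`, offers a chain of three atoms: C4 carries a chlorine, N5 carries a phenyl ring, and N1 stands between them. N1 bears the formal positive charge and N5 the formal negative one. The second partner, `C/[CH:8]=[CH:7]/CO`, is a trans alkene: C8 carries a methyl group, C7 carries a hydroxymethyl group, and each keeps one hydrogen.

What can these two do? Each end of the chain must find one alkene carbon, and there are two ways to pair them. Path 1 is `Cl[C:4]#[N+:1][N-:5]c1ccccc1.C/[CH:8]=[CH:7]/CO>>C[C@H:8]1[C:4](Cl)=[N:1][N:5](c2ccccc2)[C@@H:7]1CO`. There C4-C8 forms and N5-C7 forms, so the chlorine-bearing carbon ends up joined to the methyl-bearing carbon. Path 2 is `Cl[C:4]#[N+:1][N-:5]c1ccccc1.C/[CH:8]=[CH:7]/CO>>C[C@@H:8]1[N:5](c2ccccc2)[N:1]=[C:4](Cl)[C@H:7]1CO`. There C4-C7 forms and N5-C8 forms, so the chlorine-bearing carbon ends up joined to the hydroxymethyl-bearing carbon. Both products hold a five-membered ring. On path 1 the hydroxymethyl group ends up on the carbon next to N5, and on path 2 the methyl group does.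

Which pairing would you bet on with only these drawings in hand? Here is how a forecaster reasoned from the structures alone. The forecaster reasoned that the filled orbital of the first partner would have its largest lobe on C4. It reasoned that C4 should seek the alkene carbon with the larger empty-orbital coefficient. The forecaster argued that the hydroxymethyl group would withdraw electrons mildly, and that C8 should therefore act as the more electrophilic end. The forecaster thought that the hydroxyl on path 1 could reach toward the lone pair developing on N1, and that this contact would lower the electronic energy somewhat. It judged that the chlorine beside the hydroxymethyl group on path 2 would be a weaker acceptor. The forecaster expected that path 1 would have the lower barrier, and it guessed a size for the gap.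

The setting, unless another is named: electronic energy, ωB97M-V/def2-TZVP//B3LYP-D3(BJ)/def2-SVP, the gas phase, with a barrier measured from the separated molecules. On the choice of path, the blind forecast that path 1 would have the lower barrier holds: the barrier in electronic energy above the separated molecules at ωB97M-V/def2-TZVP//B3LYP-D3(BJ)/def2-SVP in the gas phase on path 1, 0.2 kcal/mol, is lower than that on path 2, 2.8 kcal/mol. The blind forecast of 1.5 kcal/mol for the gap by which path 1 would lie below the other, both barriers taken in electronic energy above the separated molecules at ωB97M-V/def2-TZVP//B3LYP-D3(BJ)/def2-SVP in the gas phase, came out 1.1 kcal/mol too small, which counts as a hit.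

Now for the fork itself. Path 1 is favoured over path 2, of the paths computed, and the barrier in electronic energy above the separated molecules at ωB97M-V/def2-TZVP//B3LYP-D3(BJ)/def2-SVP in the gas phase of path 2 lies 2.6 kcal/mol above that of path 1.

What lies on the far side of the saddle points? Here the calculation sets the two products beside each other: the reaction energy in electronic energy between the separate, relaxed molecules of the two sides at ωB97M-V/def2-TZVP//B3LYP-D3(BJ)/def2-SVP in the gas phase on path 1, -79.4 kcal/mol, is lower than that on path 2, -78.3 kcal/mol. You can also look at the barriers from the method used for the geometries: the barrier in electronic energy above the separated molecules at B3LYP-D3(BJ)/def2-SVP in the gas phase on path 1, -6.6 kcal/mol, is lower than that on path 2, -2.3 kcal/mol.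

Now to the transition states themselves. Bond orders are Wiberg bond orders in the IAO basis and charges are IAO charges, at B3LYP-D3(BJ)/def2-SVP. Where on the path do they sit? The transition state is early in both paths. What else do the two share? The two paths are about the same in the mean share of their change in bond order that the two forming bonds have made, the charge on N5 and the synchronicity, all at the transition state.

So what differs? Take the alkene carbons first. At its saddle point path 1 has a charge of -0.12 e on C8 at the transition state of path 1 and a charge of -0.15 e on C7. Path 2 has a charge of -0.15 e on C7 at the transition state of path 2 and a charge of -0.10 e on C8. Then look at the chlorine-bearing end of the chain: the charge on C4 at the transition state of path 2, -0.09 e, is more negative than that at the transition state of path 1, -0.04 e.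

Does the charge on C4 at the transition state go along with the barrier in this pair?

In this pair the lower barrier in electronic energy above the separated molecules at ωB97M-V/def2-TZVP//B3LYP-D3(BJ)/def2-SVP in the gas phase goes with the less negative charge on C4 at the transition state.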